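What does this sulfonium ylide do, and what barrier does the step have?

Start with the groups around sulfur in the drawing: `C[S@@+:1]([CH2-:3])[CH:8](C)[CH3:4]>>C[S:1][CH3:3].C[CH:8]=[CH2:4]`.

The step drawn here, read from left to right, is an alpha',beta elimination of a free sulfonium ylide over five centres, the ylide carbon taking the beta hydrogen, giving an alkene and a sulfide.

S1 carries a formal positive charge and bears three carbons: a methyl group, the methylene carbon C3 with its formal negative charge, and C8. C8 bears one hydrogen and two methyl groups, and one of those methyl groups is C4, whose three hydrogens include H4. In this step, H4-C4 and C8-S1 break, H4-C3 forms, and C4-C8 rises to a double bond. In the products, C3 is a methyl carbon and S1 is neutral, bearing two methyl groups, while C4 and C8 are the two carbons of the new double bond, with two hydrogens on C4 and one hydrogen and a methyl group on C8.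

The class here is one where one molecule passes through the saddle point; the barriers stand above the reactant at its lowest located minimum, and B3LYP-D3(BJ)/def2-SVP, gas phase, supplied energies, geometries and harmonic frequencies. No vibration is ever at rest; what all of them keep at absolute zero is the zero-point energy, and its change enters the barrier. A correction of -1.9 kcal/mol leads from this step's barrier of 12.0 kcal/mol in electronic energy to 10.1 kcal/mol with zero-point energy. Over 62 counted steps of the class: a median correction of -2.2 kcal/mol, -2.4 kcal/mol to -1.9 kcal/mol for four in five; this step's correction lies at the upper end of that range. Take 2.2 kcal/mol off a further step's electronic barrier to estimate its barrier with zero-point energy; of the class's counted steps at least four in five lay within the margin, 0.3 kcal/mol. The rule's answer for this step is 9.8 kcal/mol, the calculated barrier 10.1 kcal/mol; they part by 0.3 kcal/mol: inside the margin. B3LYP-D3(BJ)/def2-SVP puts this step's electronic barrier too low: on the same geometries ωB97M-V/def2-TZVP gives 22.0 kcal/mol.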